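On the drawn reaction, `C/[N:3]=[CH:6]/N.C=[CH:4][NH:5]N>>C=[CH:4][N:3](C)[C@H:6](N)[NH:5]N`, N3 carries a methyl group and is double-bonded to C6, and C6 carries an amino group and one hydrogen. N5 carries one hydrogen and an amino group, and its remaining bond goes to C4, the inner carbon of a vinyl group.

What has to change? Comparing the two sides, C6-N5 forms, N3-C4 forms and N5-C4 breaks, while C6-N3 drops to a single bond. The vinyl group thus leaves N5 and ends up on N3. C6 ends up with four single bonds: to N3, to N5, to its amino group and to its hydrogen. The methyl group, both amino groups and the methylene end of the vinyl group stay as drawn on both sides. The reacting atoms N3, C4, N5 and C6 form a ring of four atoms at the transition state.

How should such an exchange run? From the structures one would expect the attack of N5 on C6 to be the natural driving event. The forecaster reasoned that the neighbouring amino nitrogen would make N5 a good nucleophile. It reasoned that the double bond to N3 would accept the incoming electrons. The forecaster thought that the bond from the vinyl carbon to N5 would be strong and hard to break. It expected the vinyl transfer to become feasible only once C6-N5 had largely formed and N3 had gained lone-pair character. The forecaster pictured a path in two stages: an addition stage would come first, and a migration stage would follow. The forecaster concluded that C6-N5 should change before N3-C4. The forecaster thought that a large reorganization of heavy atoms and a poorly suited vinyl carbon would push up the barrier. The forecaster expected a late transition state because the vinyl transfer would dominate it.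

The path can now be followed through the three bonds that form or break. What follows is electronic energy at B3LYP-D3(BJ)/def2-SVP in the gas phase wherever nothing else is named, with each barrier counted from the complex of the two partners. Bond orders are Wiberg bond orders in the IAO basis. Where do C6-N5, N3-C4 and N5-C4 stand near the start of the stretch in which they change? 1% into the stretch of the path in which the bonds change, the electronic energy at B3LYP-D3(BJ)/def2-SVP in the gas phase stands at 34.4 kcal/mol above the complex of the two partners; C6-N5 is 2.21 Å long (bond order 0.09), N3-C4 is 2.63 Å long (0.01), N5-C4 is 1.40 Å long (1.09).

How high is the top of the climb? The calculation finds a 67.7 kcal/mol barrier in electronic energy above the complex of the two partners at B3LYP-D3(BJ)/def2-SVP in the gas phase. Beside it stands a 64.0 kcal/mol barrier in electronic energy above the complex of the two partners at ωB97M-V/def2-TZVP//B3LYP-D3(BJ)/def2-SVP in the gas phase. For the height, the blind forecast of 38.0 kcal/mol for the barrier in electronic energy above the complex of the two partners at B3LYP-D3(BJ)/def2-SVP in the gas phase came out 29.7 kcal/mol too low.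

Where on the path does that top lie? The transition state lies at 39% of the stretch of the path in which the bonds change. The blind forecast that the transition state would be late does not hold: judged by how far the bond changes have come, the transition state is central.

Do the bonds change together or one after the other? To settle this, take each bond in turn. C6-N5 is half changed at 21% of the stretch of the path in which the bonds change, and N3-C4 is half changed at 43% of that stretch. For the breaking bond, N5-C4 is half changed at 53% of that stretch. Along the path C6-N5 changes before N5-C4. For the two forming bonds, the blind forecast that C6-N5 would change before N3-C4 along the path holds: along the path N3-C4 lags behind C6-N5. The structure at the top of the climb can be read the same way: C6-N5 is further along than N3-C4 at the transition state; at the transition state, C6-N5 is further along than N5-C4.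

How many stages does the climb have? The blind forecast that the path would run in two stages does not hold: the path has a single stage.

What do the same three bonds look like beyond the transition state, on the far side of the top? 51% into the stretch of the path in which the bonds change, the electronic energy at B3LYP-D3(BJ)/def2-SVP in the gas phase stands at 61.5 kcal/mol above the complex of the two partners; C6-N5 is 1.53 Å long (bond order 0.84), N3-C4 is 1.67 Å long (0.77), N5-C4 is 1.65 Å long (0.64). The point at 51% of that stretch is not the path's end: its energy stands 57.9 kcal/mol above the minimum at the product end of the path. The calculation gives a reaction energy of 3.6 kcal/mol in electronic energy between the minima at the two ends of the path at B3LYP-D3(BJ)/def2-SVP in the gas phase.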